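Student: When the four-membered ring of `c1ccc(C2=N[C@H](c3ccoc3)C2)cc1` opens, does it give the Z-imine or the E-imine, and how high is the barrier on each path?

Tutor: Let us begin with what the two paths share, and that is a lot. Both start from the same structure, `c1ccc([C:1]2=[N:8][C@H:9](c3ccoc3)[CH2:2]2)cc1`. The ring of this reactant has four atoms. Going round it, we meet C1, N8, C9 and C2, with the phenyl group on C1 and the furan ring on C9. Now look at what has to happen. C2-C9 breaks. C2-C1 rises to a double bond, N8-C9 rises to a double bond, and C1-N8 drops to a single bond. One bond breaks, none forms, and the ring is gone, leaving a chain of atoms with two double bonds. Written out with its labels, one path is `c1ccc([C:1]2=[N:8][C@H:9](c3ccoc3)[CH2:2]2)cc1>>c1ccc([C:1](/[N:8]=[CH:9]\c2ccoc2)=[CH2:2])cc1`.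

The bond changes are identical on the other path, and only the name differs. The Z-imine path ends in `[CH2:2]=[C:1](/[N:8]=[CH:9]\c1ccoc1)c1ccccc1`, and the E-imine path ends in `[CH2:2]=[C:1](/[N:8]=[CH:9]/c1ccoc1)c1ccccc1`. These two products have the same connections and differ at the new N8-C9 double bond, which is Z in one and E in the other. Two questions are open. How high is the barrier on each path? And in what way do the two transition states differ?

Follow the Z-imine path up to its saddle point. How long has the breaking bond become there, and what charge does the carbon carrying the furan ring hold? For the charges, note that charges are IAO charges and bond orders are Wiberg bond orders in the IAO basis, at B3LYP-D3(BJ)/def2-SVP. The optimised Z-imine structure has C2-C9 measuring 2.16 Å at the Z-imine transition state and 0.06 e on C9. Ask the same of the other path. Its saddle point shows C2-C9 measuring 2.10 Å at the E-imine transition state and 0.04 e on C9.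

Now for the energies. Here barriers are counted from the reactant at its lowest located minimum; unless something else is named they are given in electronic energy, in the gas phase, at ωB97M-V/def2-TZVP//B3LYP-D3(BJ)/def2-SVP. Setting the two paths side by side, the calculation finds that going from the Z-imine path to the E-imine path lowers the barrier in electronic energy above the reactant at its lowest located minimum at ωB97M-V/def2-TZVP//B3LYP-D3(BJ)/def2-SVP in the gas phase by 8.1 kcal/mol, from 39.4 kcal/mol to 31.3 kcal/mol. The E-imine path is favoured over the Z-imine path, of the paths computed.

What sets the two saddle points apart? Begin with the breaking bond: C2-C9 at the Z-imine transition state, 2.16 Å, is longer than that bond at the E-imine transition state, 2.10 Å. Where along the way do the two saddle points stand? On that, the transition state is central in both paths. And what of the methylene carbon, C2? Here the charge on C2 at the Z-imine transition state, -0.35 e, and that at the E-imine transition state, -0.36 e, are about the same.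

What about the two products, each set against the ring? In the calculation, the reaction energy in electronic energy between the separate, relaxed molecules of the two sides at ωB97M-V/def2-TZVP//B3LYP-D3(BJ)/def2-SVP in the gas phase on the E-imine path, -1.8 kcal/mol, is lower than that on the Z-imine path, 0.5 kcal/mol. A second pair of barriers stands beside these, from the level of the geometries: the barrier in electronic energy above the reactant at its lowest located minimum at B3LYP-D3(BJ)/def2-SVP in the gas phase on the Z-imine path, 34.7 kcal/mol, is higher than that on the E-imine path, 27.1 kcal/mol.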